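Look at this step with me, class: `c1c2c[n:2]nc(c2cc(S(=O)(=O)N)c1Sc1ccccc1)O.[CH3:6][Cl:5]>>c1ccc(Sc2cc3c(c(n[n+:2]([CH3:6])c3)O)cc2S(=O)(=O)N)cc1.[Cl-:5]`. The forecaster thought that the lone pair of N2 would attack C6 from the back and drive chloride out. In kind, the step is a substitution of halide by the ring nitrogen of a pyridine-type ring. You can read the rest off the drawing: N2-C6 forms, C6-Cl5 breaks, N2 carries a positive charge in the product, and the product side holds chloride as an anion.

What would you say about the height of the climb? The forecaster reasoned that two neutral molecules would have to separate charge at a single collinear transition state. It thought that the sulfonamide group would weaken the nucleophile somewhat. It reasoned that the phenylthio and hydroxyl groups would donate some density, and that the bicyclic framework would help to carry the positive charge. It expected a barrier close to that of a simple ring nitrogen of this type reacting with chloromethane.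

And the geometry? The forecaster judged chloride a mediocre leaving group here, so the carbon-chlorine bond should have to stretch considerably. It expected the forming N2-C6 bond to be fairly short at the saddle point.

Keep those thoughts in mind and turn to the calculation. The source of both geometries and energies is a neural network potential named OrbMol v2. One convention comes with it: barriers start from the separate molecules, in gas-phase electronic energy, unless noted.

How high is the climb? The calculation finds a barrier of 32.1 kcal/mol. The blind forecast of 29.0 kcal/mol for the barrier ended up 3.1 kcal/mol too low. The path was followed from a single initial conformer.

Now the shape of the saddle point. The optimised structure shows N2-C6-Cl5 at 179° in the transition state. Then the new bond: where does it stand? Compare two pictures, the product and the saddle point, and you find N2-C6 measuring 1.47 Å at the path's end and an N2-C6 distance of 1.83 Å in the transition structure. The forecast of 1.95 Å for N2-C6 came out 0.12 Å too long.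

How much bonding do the two changing links carry at that saddle point? For this question, Wiberg bond orders and charges are those of GFN2-xTB. You read N2-C6 with a bond order of 0.53 at the saddle and C6-Cl5 with a bond order of 0.37.

That leaves the bond that breaks. Set the reactant beside the saddle point, and the computed structures give a C6-Cl5 length of 1.79 Å at the reactant end of the path and a C6-Cl5 distance of 2.39 Å at the transition state. The guess of 2.40 Å for C6-Cl5 was 0.01 Å too long. The potential stands in for ωB97M-V/def2-TZVPD.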